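Bonds to make in `CC(=O)/[CH:7]=[N+:5](/C)[O-:8].c1ccc([C:6]#[CH:4])nc1>>CC(=O)[C@H:7]1[N:5](C)[O:8][CH:4]=[C:6]1c1ccccn1`: C7-C6 and O8-C4. None is drawn as breaking. C7-N5 drops to a single bond. C6-C4, a triple bond on the left, is a double bond on the right. Reading the product: C7, N5, O8, C4 and C6 are the five atoms of a new ring, with the acetyl group on C7 and the pyridyl ring on C6.

As drawn, from left to right, this step is a 1,3-dipolar cycloaddition of a nitrone to an alkyne.

The saddle point and the minima on both sides were optimised at B3LYP-D3(BJ)/def2-SVP. At the saddle point the reacting atoms form a ring of five atoms, and it is s-trans: the oxygen of the carbonyl group on C7 is on the side of its bond to C7 away from the double bond C7-N5. Every other level in these notes is a single point on those structures.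

Open questions: how high is the barrier, what is the energy between the two sides, and how far do both numbers differ from level to level?

Energies are given in electronic energy at B3LYP-D3(BJ)/def2-SVP in the gas phase and a barrier is counted from the separated molecules, unless something else is named. The geometry's own level has a barrier of 5.9 kcal/mol above the separated molecules, in electronic energy at B3LYP-D3(BJ)/def2-SVP in the gas phase. Between the two sides the step comes with a reaction energy of -53.4 kcal/mol between the separate, relaxed molecules of the two sides, in electronic energy at B3LYP-D3(BJ)/def2-SVP in the gas phase.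

Now keep the functional and swap the basis set. This single point has a barrier of 10.6 kcal/mol above the separated molecules, in electronic energy at B3LYP-D3(BJ)/def2-TZVP//B3LYP-D3(BJ)/def2-SVP in the gas phase. For the two sides it has a reaction energy of -45.4 kcal/mol between the separate, relaxed molecules of the two sides, in electronic energy at B3LYP-D3(BJ)/def2-TZVP//B3LYP-D3(BJ)/def2-SVP in the gas phase. From B3LYP-D3(BJ)/def2-SVP to B3LYP-D3(BJ)/def2-TZVP//B3LYP-D3(BJ)/def2-SVP the barrier, counted from the separated molecules, rises by 4.7 kcal/mol; both barriers are in electronic energy in the gas phase.

Next, return to the first basis set and swap the functional. The step there shows a barrier of 4.4 kcal/mol above the separated molecules, in electronic energy at PBE0-D3(BJ)/def2-SVP//B3LYP-D3(BJ)/def2-SVP in the gas phase. Its two sides are separated by a reaction energy of -61.0 kcal/mol between the separate, relaxed molecules of the two sides, in electronic energy at PBE0-D3(BJ)/def2-SVP//B3LYP-D3(BJ)/def2-SVP in the gas phase. From B3LYP-D3(BJ)/def2-SVP to PBE0-D3(BJ)/def2-SVP//B3LYP-D3(BJ)/def2-SVP the barrier, counted from the separated molecules, falls by 1.5 kcal/mol; both barriers are in electronic energy in the gas phase.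

Two levels remain. The single point of the first comes out with a barrier of 9.6 kcal/mol above the separated molecules, in electronic energy at ωB97M-V/def2-TZVP//B3LYP-D3(BJ)/def2-SVP in the gas phase. Reactants to product, that is a reaction energy of -54.4 kcal/mol between the separate, relaxed molecules of the two sides, in electronic energy at ωB97M-V/def2-TZVP//B3LYP-D3(BJ)/def2-SVP in the gas phase. From B3LYP-D3(BJ)/def2-SVP to ωB97M-V/def2-TZVP//B3LYP-D3(BJ)/def2-SVP the barrier, counted from the separated molecules, rises by 3.7 kcal/mol; both barriers are in electronic energy in the gas phase.

Last one, with its own functional and its own basis set. On the same structures it has a barrier of 11.1 kcal/mol above the separated molecules, in electronic energy at ωB97X-D/6-311+G(d,p)//B3LYP-D3(BJ)/def2-SVP in the gas phase. The two sides stand at a reaction energy of -52.8 kcal/mol between the separate, relaxed molecules of the two sides, in electronic energy at ωB97X-D/6-311+G(d,p)//B3LYP-D3(BJ)/def2-SVP in the gas phase. From B3LYP-D3(BJ)/def2-SVP to ωB97X-D/6-311+G(d,p)//B3LYP-D3(BJ)/def2-SVP the barrier, counted from the separated molecules, rises by 5.2 kcal/mol; both barriers are in electronic energy in the gas phase.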